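`c1ccc(CC[C@@:3]2([Cl:6])[N:2]=[N:7]2)cc1>>c1ccc(CC[C:3][Cl:6])cc1.[N:2]#[N:7]`

`FC(F)(F)OC[C@@:3]1([Cl:6])[N:2]=[N:7]1>>FC(F)(F)OC[C:3][Cl:6].[N:2]#[N:7]`

As drawn, from left to right, either reaction is a loss of dinitrogen from a diazirine to a carbene.

The benzyl member and the trifluoromethoxy member share the same working end: a three-membered ring of C3, N2 and N7, with a double bond between the two nitrogens and a chlorine, Cl6, on C3. Each starting material is a diazirine with that chlorine on its ring carbon. The drawn change is the same in each: C3-N2 breaks and C3-N7 breaks, and no new bond forms. C3 also carries a methylene carbon in both molecules, and beyond that methylene the two part ways. In the benzyl member the methylene carries a benzyl group, which is a second methylene with a phenyl ring on it. In the trifluoromethoxy member the same methylene carries a trifluoromethoxy group, which is an oxygen with a trifluoromethyl group on it. That is the one group changed. It stands one carbon away from C3, on the methylene next to the carbon that gives up its two bonds to nitrogen. N2 and N7 come off as dinitrogen, and C3 ends up with two bonds, one to Cl6 and one to the methylene, as the carbene of each member.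

Gaps of 1.0 kcal/mol or less are left uncalled; both levels use one set of geometries, optimised at B3LYP-D3(BJ)/def2-SVP; for either member a barrier is the height above the reactant at its lowest located minimum; electronic energy and the gas phase apply to every barrier here.

The benzyl member comes to a barrier of 35.6 kcal/mol at B3LYP-D3(BJ)/def2-SVP, the trifluoromethoxy member to one of 31.8 kcal/mol; the gap is 3.8 kcal/mol, and the lower barrier is the trifluoromethoxy member's.

The barriers at ωB97M-V/def2-TZVP are 35.9 kcal/mol for the benzyl member and 31.4 kcal/mol for the trifluoromethoxy member; the gap is 4.5 kcal/mol, and the lower barrier is the trifluoromethoxy member's.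

Set against B3LYP-D3(BJ)/def2-SVP, ωB97M-V/def2-TZVP moves the benzyl member's barrier by +0.3 kcal/mol and the trifluoromethoxy member's by -0.4 kcal/mol; the gap between the two, counted as the trifluoromethoxy member's barrier less the benzyl member's, changes from -3.8 kcal/mol to -4.5 kcal/mol, by 0.7 kcal/mol.

Taking the counted pairs of the class together, 102 pairs of 78 reactions, a gap moves by 0.6 kcal/mol in the median where a barrier moves by 0.6 kcal/mol (sizes alone), and by 1.2 kcal/mol or less in eight pairs of ten; counted over the 60 pairs whose gap is called at B3LYP-D3(BJ)/def2-SVP: the same order at ωB97M-V/def2-TZVP in 58, the other order in none, too close to call in 2; this pair is one of those counted.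

Where a further pair of the class comes in, the gap at B3LYP-D3(BJ)/def2-SVP carries over to ωB97M-V/def2-TZVP as it is, within 1.2 kcal/mol in eight cases of ten; the barriers themselves move no further in this class: 0.6 kcal/mol in the median against 0.6 kcal/mol; none of these numbers says how accurate either level is.

Here the gap moves by 0.7 kcal/mol, which is within the allowance of 1.2 kcal/mol; the order of the two holds, with the trifluoromethoxy member the lower at B3LYP-D3(BJ)/def2-SVP as at ωB97M-V/def2-TZVP.

How often such an estimate holds was counted on some computed cases of the class; for further cases it may hold less often.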